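The step is drawn as `CC/[C:8](=[N:3]\c1ccoc1)[N:4](C)[C:1](C)=O>>CC/[C:8]([N:3](c1ccoc1)[C:1](C)=O)=[N:4]\C`. In the reactant, C8 carries an ethyl group and stands between two nitrogens. N3 is double-bonded to C8 and bears a furan ring, while N4 is single-bonded to C8 and bears a methyl group and the acetyl group whose carbonyl carbon is C1. In the product the acetyl group sits on N3 next to the furan ring, and N4 keeps its methyl group alone. The C1-N3 bond forms, the C1-N4 bond breaks, N4-C8 rises to a double bond and C8-N3 drops to a single bond.

The step drawn here, read from left to right, is a 1,3-shift of an acyl group between the two nitrogens of an amidine.

From the structures alone, the forecaster reasoned that C1 would be partly bonded to both nitrogens at the saddle point. It reasoned that N3 would have to bend toward the carbonyl carbon and that the amide conjugation of the reactant would be partly broken. The forecaster also expected the amidine unit to twist on the way up. It argued that N3 should be a decent nucleophile and that N4 should be a good leaving group. For the two ends of the path, the forecaster reasoned that amide conjugation would be full in the reactant. It expected the acetyl group, the furan ring and the amidine carbon to compete for one nitrogen lone pair in the product, and that this would weaken the amide. The forecaster expected the product to lie above the reactant.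

The setting, unless another is named: electronic energy, ωB97M-V/def2-TZVP//B3LYP-D3(BJ)/def2-SVP, the gas phase, with a barrier measured from the reactant at its lowest located minimum.

For the saddle point, the calculation gives a 29.8 kcal/mol barrier in electronic energy above the reactant at its lowest located minimum at ωB97M-V/def2-TZVP//B3LYP-D3(BJ)/def2-SVP in the gas phase. On the height of that point, the blind forecast of 32.0 kcal/mol for the barrier in electronic energy above the reactant at its lowest located minimum at ωB97M-V/def2-TZVP//B3LYP-D3(BJ)/def2-SVP in the gas phase came out 2.2 kcal/mol too high.

The level of theory is the next thing to vary. With the saddle point and the minima on both sides kept as optimised at B3LYP-D3(BJ)/def2-SVP, the barrier in electronic energy above the reactant at its lowest located minimum in the gas phase comes to 30.0 kcal/mol at B3LYP-D3(BJ)/def2-SVP, 30.5 kcal/mol at B3LYP-D3(BJ)/6-31G(d), 28.8 kcal/mol at ωB97X-D/def2-TZVP and 29.8 kcal/mol at ωB97M-V/def2-TZVP. Set against B3LYP-D3(BJ)/def2-SVP, B3LYP-D3(BJ)/6-31G(d)//B3LYP-D3(BJ)/def2-SVP moves the barrier, counted from the reactant at its lowest located minimum, by 0.5 kcal/mol: the two values count as about the same; both barriers are in electronic energy in the gas phase. Set against B3LYP-D3(BJ)/def2-SVP, ωB97X-D/def2-TZVP//B3LYP-D3(BJ)/def2-SVP lowers the barrier, counted from the reactant at its lowest located minimum, by 1.2 kcal/mol; both barriers are in electronic energy in the gas phase.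

The step leads on to the product. The path ends with a 2.9 kcal/mol reaction energy in electronic energy between the minima at the two ends of the path at ωB97M-V/def2-TZVP//B3LYP-D3(BJ)/def2-SVP in the gas phase. The step also carries a 4.0 kcal/mol reaction energy in electronic energy between the minima at the two ends of the path at B3LYP-D3(BJ)/def2-SVP in the gas phase. The two species stand apart by a 2.0 kcal/mol reaction energy in electronic energy between the reactant and the product, each at its lowest located minimum at ωB97M-V/def2-TZVP//B3LYP-D3(BJ)/def2-SVP in the gas phase. The blind forecast of 4.0 kcal/mol for the reaction energy in electronic energy between the reactant and the product, each at its lowest located minimum at ωB97M-V/def2-TZVP//B3LYP-D3(BJ)/def2-SVP in the gas phase came out 2.0 kcal/mol too high, which counts as a hit.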